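`CCC(=O)/[CH:9]=[CH:2]/[CH2:6][S@:3](C)=[O:4]`

C9-O4 and C6-S3 are the two bonds to look for in `CCC(=O)/[CH:9]=[CH:2]/[CH2:6][S@:3](C)=[O:4]>>CCC(=O)[C@@H:9]([CH:2]=[CH2:6])[O:4][S:3]C`: which has to be made, and which has to be broken? The step drawn here, read from left to right, is a [2,3]-sigmatropic rearrangement of an allylic sulfoxide or selenoxide (the Mislow-Evans type). You make C9-O4 and you break C6-S3. Now read the reactant from left to right. An ethyl ketone stands at one end of an open chain, and its carbonyl carbon is bonded to C9. C9 bears one hydrogen and is joined by a double bond, drawn trans, to C2, which also bears one hydrogen. C6 is a methylene carbon that links C2 to sulfur. What does S3 carry? You see three groups as drawn: C6, a methyl group and O4, with a double bond drawn to O4. The reactant's stereocentre is this sulfur. Which other bonds have to change? C9-C2 drops to a single bond, C2-C6 rises to a double bond, and S3-O4 drops to a single bond. Where do the reacting atoms stand at the saddle point? C9, C2, C6, S3 and O4 form a ring of five atoms there, and the ketone's carbonyl group is s-cis to the C9-C2 bond. What is new in the product? C9 now bears O4, the ketone group, a vinyl group made of C2 and C6, and one hydrogen, and the drawn stereocentre is now C9. C6 is a terminal methylene end, and S3 holds its methyl group and a single bond to O4. Both barriers are electronic energies in the gas phase, counted from the reactant at its lowest located minimum, on geometries from B3LYP-D3(BJ)/def2-SVP. The barrier of this step: 14.4 kcal/mol at B3LYP/def2-SVP; 13.5 kcal/mol at B3LYP-D3(BJ)/def2-SVP; the move, -0.9 kcal/mol. Among the 99 steps of its class computed alike the median move is -0.8 kcal/mol; between -1.5 kcal/mol and +0.1 kcal/mol lie eight of ten: this step lies inside that span. The barrier at B3LYP/def2-SVP with the class's median added came within 0.9 kcal/mol of the barrier at B3LYP-D3(BJ)/def2-SVP in eight of ten or more of these steps: allow for as much on a next step of the class. On this step itself 14.4 kcal/mol with the median added gives 13.6 kcal/mol, 0.1 kcal/mol from the 13.5 kcal/mol at B3LYP-D3(BJ)/def2-SVP: within that allowance; with nothing added the two barriers lie 0.9 kcal/mol apart; this step is itself among the 99 steps counted. B3LYP-D3(BJ)/def2-SVP puts this step's barrier too low: on the same geometries ωB97M-V/def2-TZVP gives 27.7 kcal/mol.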